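What comes apart in this four-membered ketone, and which two molecules does it give?

Start with the drawing, `C[C:4]1(C(F)(F)F)[CH2:6][C:2](=O)[CH2:9]1>>C[C:4](C(F)(F)F)=[CH2:9].O=[C:2]=[CH2:6]`. C4 carries a methyl group and a trifluoromethyl group, and C2 carries the carbonyl oxygen. As drawn, from left to right, this step is a [2+2] cycloreversion of a cyclobutanone to a ketene and an alkene.

The reactant, `C[C:4]1(C(F)(F)F)[CH2:6][C:2](=O)[CH2:9]1`, has a ring of four carbons. In the ring, C2 is bonded to C6, C6 to C4, C4 to C9 and C9 to C2. C6 and C9 are the methylene carbons bonded to C2, with two hydrogens each, and C4 bears no hydrogen. On the product side stand two separate molecules. The alkene, `[CH2:9]=[C:4](C)C(F)(F)F`, holds C4 and C9, with C9 as its methylene end. The ketene, `[CH2:6]=[C:2]=O`, holds C6 and C2, with C6 as its methylene end and C2 standing between C6 and the oxygen. Two bonds break, C6-C4 and C9-C2, and they lie opposite each other in the ring. C6-C2 rises to a double bond, and C4-C9 rises to a double bond.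

Each reaction energy is taken between the separate, relaxed molecules of the two sides; electronic energies in the gas phase are used throughout; one set of geometries, optimised at B3LYP-D3(BJ)/def2-SVP, serves both levels. The reaction energy of this step is 28.6 kcal/mol at B3LYP-D3(BJ)/def2-SVP, 21.3 kcal/mol at B3LYP-D3(BJ)/def2-TZVP: the reaction energy shifts by -7.3 kcal/mol. Within the class, over 53 counted steps, the same change of level shifts the reaction energy by -6.6 kcal/mol in the median, by -7.3 kcal/mol to -6.1 kcal/mol in eight of ten; this step is among those counted and lies at the lower end of that span. On a further step of the class, take 6.6 kcal/mol off its reaction energy at B3LYP-D3(BJ)/def2-SVP to estimate the one at B3LYP-D3(BJ)/def2-TZVP, give or take 0.7 kcal/mol, as far as that span reaches from the median; what the margin covers is the shift's spread among the counted steps, not the error of either level. This step by the rule: 28.6 kcal/mol less 6.6 kcal/mol comes to 22.0 kcal/mol, where B3LYP-D3(BJ)/def2-TZVP gives 21.3 kcal/mol; the difference, 0.7 kcal/mol, is inside the margin; the rule aside, 7.3 kcal/mol separates the value at B3LYP-D3(BJ)/def2-SVP from the value at B3LYP-D3(BJ)/def2-TZVP. This step's reaction energy is better taken from ωB97M-V/def2-TZVP, which on the same geometries gives +28.3 kcal/mol.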